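Which bonds have to be made and broken in `C[Se@:9](=[O:2])[CH2:4][CH2:5]C1CCC1>>C[Se:9][OH:2].C1CC([CH:5]=[CH2:4])C1`? As drawn, from left to right, this step is a selenoxide syn elimination. One bond forms, H5-O2. Two bonds break, H5-C5 and C4-Se9. C5-C4 rises to a double bond, and Se9-O2 drops to a single bond.

What is the reactant, and what sits at its reacting atoms? It is a single molecule, `C[Se@:9](=[O:2])[CH2:4][CH2:5]C1CCC1`, and the step has no partner. Se9 carries three groups: a methyl group, the oxygen O2 by a double bond, and the methylene carbon C4. The configuration at Se9 is specified as drawn. C4 is joined to Se9 and to C5, and it bears two hydrogens. C5 is a second methylene carbon. H5 is one of its two hydrogens, and its remaining substituent is a cyclobutyl group. The four carbons of that ring carry no labels, and none of its ring bonds stands among the changes.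

Where do the atoms of the new bond stand in the reactant? H5 and O2 lie at the two ends of the chain of atoms O2, Se9, C4, C5, H5. Both belong to the same molecule, and the step needs no outside acid or base as drawn.

What comes out? Two molecules do. In `C[Se:9][OH:2]`, Se9 bears the methyl group and O2, and O2 now bears the former H5. In `[CH2:4]=[CH:5]C1CCC1`, C5 bears the cyclobutane ring and one hydrogen, and C4 is a methylene end with two hydrogens, joined by the new double bond to C5.

Barriers from the reactant at its lowest located minimum, in electronic energy, in the gas phase, on geometries optimised at B3LYP-D3(BJ)/def2-SVP. At B3LYP/def2-SVP this step's barrier is 18.9 kcal/mol, at B3LYP-D3(BJ)/def2-SVP 19.1 kcal/mol: a move by +0.2 kcal/mol. Over 57 steps of the class, computed alike, that change has a median of +0.7 kcal/mol; its middle eight tenths run from +0.1 kcal/mol to +1.3 kcal/mol: this step lies inside that span. The barrier at B3LYP/def2-SVP with the class's median added came within 0.6 kcal/mol of the barrier at B3LYP-D3(BJ)/def2-SVP in eight of ten or more of these steps: allow for as much on a next step of the class. For this step the sum is 19.6 kcal/mol and the barrier at B3LYP-D3(BJ)/def2-SVP 19.1 kcal/mol: 0.5 kcal/mol apart, within the allowance; without the median added the miss is 0.2 kcal/mol; this step is itself among the 57 steps counted. This step's barrier is better taken from ωB97M-V/def2-TZVP, which on the same geometries gives 26.9 kcal/mol.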